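`CCOC(=O)/[C:8]([CH:10]=[CH2:7])=[CH:3]/[CH:9]=[CH:11]\[CH3:1]>>CCOC(=O)[C:8](=[CH:10]/[CH3:7])/[CH:3]=[CH:9]\[CH:11]=[CH2:1]`

`CO/[C:8]([CH:10]=[CH2:7])=[CH:3]/[CH:9]=[CH:11]\[CH3:1]>>CO[C:8](=[CH:10]/[CH3:7])/[CH:3]=[CH:9]\[CH:11]=[CH2:1]`

As drawn, from left to right, either reaction is a [1,7]-sigmatropic hydrogen shift.

The two structures differ at a single position, the group on C8: an ethoxycarbonyl group in the ethoxycarbonyl member and a methoxy group in the methoxy member. The ethoxycarbonyl group is attached to C8 through its carbonyl carbon, the methoxy group through its oxygen. Each reactant is an open-chain conjugated triene of seven carbons, running C7, C10, C8, C3, C9, C11, C1, with a methylene carbon at the C7 end and a methyl carbon at the C1 end. In both members H1 passes from C1 to C7: H1-C1 breaks and H1-C7 forms. Along the chain, C10-C7, C3-C8 and C11-C9 drop to a single bond; C1-C11, C9-C3 and C8-C10 rise to a double bond. The changed group stands on C8, an inner atom of the chain that forms and breaks no bond to H1. C10 stands between C8 and C7, whereas C3, C9 and C11 stand between C8 and C1. Each product is again a conjugated triene on the same seven carbons, with the group on C8, but C1 is now the methylene end and C7 the methyl end.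

The kind of energy and the level stay the same throughout: electronic energy, at B3LYP-D3(BJ)/def2-SVP; the energies in both media rest on the geometries optimised in the gas phase; two barriers that lie 1.0 kcal/mol or less apart count as too close to call; the two barriers have the same kind of zero: the reactant at its lowest located minimum. In the gas phase the calculation gives 20.7 kcal/mol for the ethoxycarbonyl member and 25.4 kcal/mol for the methoxy member, a gap of 4.7 kcal/mol with the ethoxycarbonyl member as the lower. In a conductor-like polarizable continuum model of toluene the barrier is 20.9 kcal/mol for the ethoxycarbonyl member and 25.6 kcal/mol for the methoxy member; between the two lies a gap of 4.7 kcal/mol, the ethoxycarbonyl member being the lower. Between the gas phase and the conductor-like model of toluene the two barriers move by +0.2 kcal/mol (the ethoxycarbonyl member) and +0.2 kcal/mol (the methoxy member); the gap, the methoxy member's barrier less the ethoxycarbonyl member's, stays at +4.7 kcal/mol: unchanged to the tenth. For the 164 pairs counted in this class, which 66 reactions make up, the sizes of the moves have these medians: 0.3 kcal/mol for a barrier, 0.1 kcal/mol for a gap; for eight of ten gaps the move is 0.3 kcal/mol or less; where the gap is called in the gas phase, in 102 pairs, the order holds in the conductor-like model of toluene in 98, turns in none and is too close to call in 4; the count takes in this pair too. For a further pair of this class, the gap in the gas phase stands for the gap in the conductor-like model of toluene, give or take 0.3 kcal/mol in eight cases of ten; the barriers themselves move at least twice as far: 0.3 kcal/mol in the median against 0.1 kcal/mol; these numbers are on the change of medium alone, not on how true the continuum model is. Here the gap moves by 0.0 kcal/mol, which is within the allowance of 0.3 kcal/mol; the pair's order holds: the ethoxycarbonyl member has the lower barrier in the gas phase and in the conductor-like model of toluene.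

How often such an estimate holds was counted on some computed cases of the class; for further cases it may hold less often.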